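In `C[C:2]1=[C:6](Oc2ccccc2)[CH2:9][CH:5]=[CH:1][CH2:3]1>>C[c:2]1[c:6](Oc2ccccc2)[cH:9][cH:5][cH:1][cH:3]1.[H][H]`, which of H9-H3, H9-C9 and C3-H3 has to be made and which has to be broken, and what sits around them?

As drawn, from left to right, this step is a loss of dihydrogen from a cyclohexa-1,4-diene to an arene.

The one bond to make is H9-H3, between two hydrogens that start on different carbons; the two bonds to break are H9-C9 and C3-H3. The reactant is a six-membered carbon ring, and C9 and C3 are its two methylene carbons, each carrying two hydrogens, with two ring carbons between them on either side. On one side lie C6 and C2, joined by a double bond; on the other lie C5 and C1, joined by the second double bond. C2 bears a methyl group and C6 bears a phenoxy group through its oxygen, while C5 and C1 each bear one hydrogen. The products are dihydrogen, made of H9 and H3, and a diaryl ether whose new arene ring holds the methyl group and the ether oxygen on the neighbouring carbons C2 and C6. C9-C6, C9-C5, C2-C3 and C3-C1, single in the diene, gain double-bond character, and C6-C2 and C1-C5 become arene ring bonds.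

The geometries are those optimised in the gas phase, and a solvent model enters by single-point energies on them; the level is B3LYP-D3(BJ)/def2-SVP throughout, and the kind of energy is electronic; barriers are heights above the reactant at its lowest located minimum. For this step the calculation gives a barrier of 48.3 kcal/mol in the gas phase and of 48.2 kcal/mol in a conductor-like polarizable continuum model of acetonitrile, and the shift is -0.1 kcal/mol. Across the 117 steps counted in this class, the median of the shifts is -0.3 kcal/mol, and -0.5 kcal/mol to -0.1 kcal/mol is the span of eight in ten; this step is one of the counted; it lies at the upper edge of that span. When a further step of the class is taken up, take 0.3 kcal/mol off its barrier in the gas phase to estimate the one in the conductor-like model of acetonitrile; the margin that goes with the estimate is 0.2 kcal/mol, the span's greatest distance from the median; that margin is on the change of medium alone; with 0.2 kcal/mol of margin on 0.3 kcal/mol, eight cases of ten share the sign of the shift, while its size runs from -0.5 kcal/mol to -0.1 kcal/mol. On the present step 48.3 kcal/mol less 0.3 kcal/mol comes out at 48.0 kcal/mol; in the conductor-like model of acetonitrile the calculation finds 48.2 kcal/mol, a distance of 0.2 kcal/mol, inside the margin; with nothing taken off the gap would be 0.1 kcal/mol: on this step the rule does worse than leaving the barrier as it is.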